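I start at the reactant end, with the reaction as drawn: `C1CC([C:7]#[N+:9][S-:5])C1.CS[CH:6]=[CH2:4]>>CS[C@@H:6]1[S:5][N:9]=[C:7](C2CCC2)[CH2:4]1`. I take the left side molecule by molecule. `[S-:5][N+:9]#[C:7]C1CCC1` carries a four-membered carbon ring. One carbon of that ring is bonded to C7. C7 is triply bonded to N9, and N9 is bonded to S5. N9 has a formal plus charge and S5 a formal minus charge. Now the partner. In `[CH2:4]=[CH:6]SC` a methylthio group sits on C6. C6 carries one hydrogen and is double-bonded to C4, which carries two hydrogens.

On to the right side. `CS[C@H:6]1[CH2:4][C:7](C2CCC2)=[N:9][S:5]1` has a five-membered ring. That ring runs from C6 to S5, to N9, to C7, to C4 and back to C6. The methylthio group stays on C6, and the cyclobutyl group stays on C7. N9 and S5 carry no formal charge there. I count the changes. Two bonds form: C7-C4 and S5-C6. C4-C6 drops to a single bond. C7-N9 is triple on the left and double on the right. That is my list, and I commit to it.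

The step drawn here, read from left to right, is a 1,3-dipolar cycloaddition of a nitrile sulfide to an alkene.

Energies and bond orders come next. I fix their terms here. The level is B3LYP-D3(BJ)/def2-SVP in the gas phase and the energies are given in electronic energy, unless something else is named; a barrier is counted from the complex of the two partners. Bond orders are Wiberg bond orders in the IAO basis and charges are IAO charges.

I look at the pair C7-C4 and S5-C6. What are their lengths at the start of the stretch? In the calculation, at 1% of the stretch of the path in which the bonds change the electronic energy at B3LYP-D3(BJ)/def2-SVP in the gas phase is 7.1 kcal/mol above the complex of the two partners, with C7-C4 at 2.61 Å (bond order 0.06), S5-C6 at 3.22 Å (0.05).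

Now the top of the climb. Where does the transition state lie? On the computed path, the transition state comes at 28% of the stretch of the path in which the bonds change. The climb to it comes out as an 11.4 kcal/mol barrier in electronic energy above the complex of the two partners at B3LYP-D3(BJ)/def2-SVP in the gas phase. Right beside it I place a 15.4 kcal/mol barrier in electronic energy above the complex of the two partners at ωB97M-V/def2-TZVP//B3LYP-D3(BJ)/def2-SVP in the gas phase. What kind of transition state is this? Judged by how far the bond changes have come, the transition state is early.

I stay with the two new bonds. Do C7-C4 and S5-C6 change together or one after the other? By the calculation, C7-C4 reaches half of its change at 36% of the stretch of the path in which the bonds change, and S5-C6 reaches half of its change at 53% of that stretch. Along the path the bonds change in one stage.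

I go on to the close of the stretch. C7-C4 and S5-C6 are again the bonds to read. Here the computed structure has it that at 100% of the stretch of the path in which the bonds change the electronic energy at B3LYP-D3(BJ)/def2-SVP in the gas phase is 28.0 kcal/mol below the complex of the two partners, with C7-C4 at 1.52 Å (bond order 0.98), S5-C6 at 2.05 Å (0.86).

At 100% of that stretch the path is not yet at its end: the energy there lies 6.1 kcal/mol above the minimum at the product end of the path. The calculation gives a -34.1 kcal/mol reaction energy in electronic energy between the minima at the two ends of the path at B3LYP-D3(BJ)/def2-SVP in the gas phase. For steps of this kind the more reliable ωB97M-V/def2-TZVP puts the reaction energy about 10 kcal/mol lower than B3LYP-D3(BJ)/def2-SVP does, which would make it about -44 kcal/mol for this step.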